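The reaction as drawn is `C[C:8]#[CH:5].COc1cccc([S:6][OH:4])c1>>COc1cccc([S@@:6](/[CH:5]=[CH:8]/C)=[O:4])c1`. In the alkyne `C[C:8]#[CH:5]`, C8 bears a methyl group and C5 bears one hydrogen, and a triple bond joins the two carbons. In the sulfenic acid `COc1cccc([S:6][OH:4])c1`, S6 bears an aromatic ring and O4, and O4 bears H4. That ring carries a methoxy group meta to the sulfur.

As drawn, from left to right, this step is a syn addition of a sulfenic acid to an alkyne over five centres, giving the vinyl sulfoxide.

Which bonds change, and between which atoms? H4 belongs to O4 on the left and to C8 on the right: the O4-H4 bond breaks and the C8-H4 bond forms. The C5-S6 bond forms at the other alkyne carbon. C8-C5 is drawn triple in the alkyne and double in the product.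

What does each reacting atom bear in the product `C/[CH:8]=[CH:5]/[S@@:6](=[O:4])c1cccc(OC)c1`? C5 now bears S6 beside its own hydrogen, and C8 bears the former H4 beside the methyl group. S6 bears the aromatic ring, C5 and O4, and the sulfur-oxygen bond, single in the acid, is drawn double here.

Gas phase, electronic energies, barriers from the separated molecules; the geometries come from B3LYP-D3(BJ)/def2-SVP.

At B3LYP/def2-SVP this step's barrier is 16.8 kcal/mol, at B3LYP-D3(BJ)/def2-SVP 11.1 kcal/mol: a move by -5.7 kcal/mol. The moves of 338 steps computed alike in its class have the median -6.4 kcal/mol; between -9.1 kcal/mol and -5.1 kcal/mol fall eight of ten moves: this step lies inside that span. The class's median added to the barrier at B3LYP/def2-SVP estimates the barrier at B3LYP-D3(BJ)/def2-SVP for a next step computed alike, 2.7 kcal/mol being the allowance: of the steps counted, eight of ten or more bear that out. The bare distance between this step's two barriers is 5.7 kcal/mol; with the median added the sum reads 10.4 kcal/mol and misses by 0.7 kcal/mol: within the allowance. This step is itself among the 338 steps counted.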